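How high is the barrier for this step, and which new bond is the shorter at its transition state? The reaction as drawn is `CN(C[C:7]#[CH:6])[C@@H]1CCc2ccc(O)cc21.Fc1ccc(C[N:9]=[N+:3]=[N-:4])cc1>>CN(C[c:7]1[cH:6][n:4][n:3][n:9]1Cc1ccc(F)cc1)[C@@H]1CCc2ccc(O)cc21`. Read left to right, the step is a cycloaddition of an azide to a terminal alkyne that gives the 1,5-triazole.

The answer begins with the drawn atoms. In the substrate, C6 is the terminal alkyne carbon and carries the hydrogen. C7 is the inner alkyne carbon and carries a methylene group, which links it to a tertiary amine nitrogen. That nitrogen also bears a methyl group and a ring carbon of the bicyclic part, whose benzene ring holds a hydroxyl group. In the fluorobenzyl azide, N9 carries the benzylic methylene group, N3 is the central nitrogen with a formal positive charge, and N4 is the terminal nitrogen with a formal negative charge. The new bonds are C6-N4 and C7-N9. No atom leaves either partner. A triazole ring closes in the product, with the methylene group on C7 and the fluorobenzyl group on N9, and these two ring atoms are neighbours. C6 keeps its hydrogen. Behind energies and structures stands a neural network potential, OrbMol v2. The potential mimics ωB97M-V with def2-TZVPD. Energies and geometries both carry a correction from a small network taught on like steps at the potential's target DFT level.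

In this answer, GFN2-xTB supplied the Wiberg bond orders and the charges. Two questions are open at the saddle point: how long are the new bonds, and how far have the drawn multiple bonds changed? C6-N4 at the saddle, 2.11 Å, is shorter than C7-N9, 2.18 Å. For the new bonds the computation shows C6-N4 with a bond order of 0.29 in the transition state and C7-N9 with a bond order of 0.23. The alkyne unit has C6-C7 with a bond order of 2.58, and the azide unit has N9-N3 with a bond order of 1.47 and N3-N4 with a bond order of 2.05.

Which partner gives electrons? The substrate has given up electron density at the saddle point, and the fluorobenzyl azide has taken up electron density at the transition state. The finished ring has C6-N4 measuring 1.36 Å at the path's product end and C7-N9 measuring 1.35 Å in the path's last minimum.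

For the energies, the measure is gas-phase electronic energy, from the partners' complex. What is the barrier? This step has a barrier of 24.3 kcal/mol. Where does the step finish? The computation yields a -70.5 kcal/mol reaction energy between the minima at either end. A single arrangement and conformer of the partners was followed, and a lower one is not ruled out.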